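Bonds to make and break come first, read off the labels of this step: `O=[N+]([O-])c1ccc([C:2]#[N+:6][N-:7][C:4](c2ccccc2)=[O:1])cc1>>O=[N+]([O-])c1ccc(-[c:2]2[o:1][c:4](-c3ccccc3)[n:7][n:6]2)cc1`. The step drawn here, read from left to right, is a ring closure of an N-acyl nitrile imine to a 1,3,4-oxadiazole.

Left side, for my own use later. One molecule goes in and one comes out, with the same atoms on both sides. The atoms that matter form an open chain in the order C2, N6, N7, C4, O1. As drawn, C2 and N6 share a triple bond, N6 and N7 are joined by a single bond, N7 and C4 are joined by a single bond, and C4 and O1 share a double bond. N6 carries a formal plus charge and N7 a formal minus charge. N6 has two neighbours, C2 and N7, and N7 has two neighbours, N6 and C4. Neither nitrogen bears a hydrogen. O1 is bonded to C4 alone.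

Now the groups at the chain's ends. C2 bears a benzene ring with a nitro group para to the point of attachment. C4, the carbonyl carbon, bears a plain phenyl group. The reactant holds two six-membered rings, those two, and nothing else cyclic.

Right side. The product holds three rings: the same two six-membered ones plus a five-membered one. Going round that new ring, the atoms are C2, O1, C4, N7, N6.

Bond by bond, then. C2-O1 forms, and it is the one new bond of the step: it closes the ring. Nothing on the list of changes breaks outright: O1 stays on C4, and N6 stays on C2. C4-O1 drops to a single bond. N7-C4 gains double-bond character. In a Kekulé drawing of the product, C2-N6 stands as a double bond. The formal charges on N6 and N7 are gone in the product, while the nitro group keeps its own pair. Both aryl groups stay where they were, on C2 and C4, and O1 now sits between those two carbons.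

Counted from the minimum at the reactant end of the path, the energies are electronic, at B3LYP-D3(BJ)/def2-SVP in the gas phase; how far a bond has come is measured by the share made of its change in Wiberg bond order from end to end of the path. This step's barrier is 6.1 kcal/mol and its reaction energy -33.1 kcal/mol. At the saddle point C2-O1 measures 2.31 Å (bond order 0.21). At the saddle point the forming bond has come 16% of its way; its class, 44 steps computed alike, has a median of 16%, with eight of ten from 16% to 17%: this step lies at the lower edge of that span, within a point of its end. These steps split at their median reaction energy, -31.9 kcal/mol: the more downhill half has its saddle points at a median of 16%, the other half at 17%: within a point of each other: in this class the two halves do not part; this step is of the more downhill half. Over 116 classes computed alike the classes' saddle points lie at a median of 27% in the most downhill third of the classes, by their median reaction energies (-107.7 kcal/mol to -31.9 kcal/mol), of 40% in the middle third and of 51% in the third at the uphill end (-6.0 kcal/mol to +37.8 kcal/mol); this step's class, at -31.9 kcal/mol, stands in the first third; for related steps textbooks know this direction, the more downhill the earlier the saddle point, as the Hammond postulate. In this step's class the bonds have come within one point of the class's median in eight of ten or more of the steps: so much to allow for on a next step of the class. On the same geometries the more reliable ωB97M-V/def2-TZVP gives this step a reaction energy of -42.4 kcal/mol. At ωB97M-V/def2-TZVP the median reaction energy for this step's class would be about -41 kcal/mol in place of -31.9 kcal/mol.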